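Reading the reactant, `N#Cc1ccc(/[CH:8]=[CH:1]\[CH2:4][SiH3:9])cc1`, from the silicon end: Si9 carries three hydrogens and one carbon, C4, so this is a silyl group with nothing on silicon but hydrogen. C4 is a methylene, bonded to Si9 on one side and to C1 on the other. C1 is an alkene carbon with one hydrogen, double-bonded to C8. C8 also has one hydrogen, and its remaining substituent is a benzene ring. That ring has a cyano group para to C8, and the cyano group is the only other substituent on the ring. The alkene is drawn Z: the ring on C8 and C4 on C1 stand on the same side of the double bond.

Labelled, the whole change is `N#Cc1ccc(/[CH:8]=[CH:1]\[CH2:4][SiH3:9])cc1>>N#Cc1ccc([C@@H:8]([CH:1]=[CH2:4])[SiH3:9])cc1`. Si9 moves from one end of the three-carbon chain C4, C1, C8 to the other. In the same step, Si9-C8 forms, Si9-C4 breaks, C4-C1 rises to a double bond and C1-C8 drops to a single bond.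

The product is `[CH2:4]=[CH:1][C@@H:8]([SiH3:9])c1ccc(C#N)cc1`, an isomer of the reactant. C8 is now a saturated carbon with four different groups on it: its hydrogen, the ring, Si9 and C1. It is a stereocentre, drawn with one configuration. C1 and C4 make up a terminal vinyl group, with one hydrogen on C1 and two on C4, and this vinyl group hangs on C8. The silyl group keeps its three hydrogens and now sits on the same carbon as the ring. The cyano group stays para on the ring, and the ring stays on C8.

33 reactions that we have computed ourselves make up a card of this reaction's class: each, as drawn, a 1,3-silyl shift of an allylsilane, each with a path that joins its two ends; all of them start from an (E)- or (Z)-3-substituted allylsilane with three hydrogens on silicon, an (E)-3-substituted allyldimethylsilane, or an (E)-crotylsilane with two hydrogens and an aryl or tert-butyl group on silicon; the same holds of this reaction, which is not one of them. Energies are electronic energies at ωB97M-V/def2-TZVP//B3LYP-D3(BJ)/def2-SVP in the gas phase; a barrier counts from the minimum at the reactant end of the path. Eight of ten barriers of the card lie between 45.4 kcal/mol and 49.9 kcal/mol; the median, 47.1 kcal/mol, is the estimate for this reaction. Tried on its own members, each left out in turn, the median of the others misses the calculated barrier by 1.8 kcal/mol on the mean; 76% of these estimates lie within two kcal/mol. Computed for this reaction itself, the barrier is 46.9 kcal/mol. This barrier lies inside the span in which eight of ten of the card's barriers lie. The estimate is 0.2 kcal/mol too high; this miss is smaller than the card's mean error, 1.8 kcal/mol. At the saddle point, Si9-C8 measures 2.29 Å to 2.40 Å in eight of ten of the card's reactions; the estimate, their median, is 2.36 Å, the calculated length 2.41 Å, 0.05 Å apart; Si9-C4 measures 2.33 Å to 2.49 Å in eight of ten of the card's reactions; the estimate, their median, is 2.37 Å, the calculated length 2.43 Å, 0.06 Å apart. Judged by how far the bond changes have come, the transition state is central.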